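What has to be known before anything is claimed about this fork? Start with what can be read off the drawing. `COC[C@@H:4]1[CH:8]=[CH:2][CH2:5][C:6](=O)[O:1]1` is a six-membered ring that holds an ester group and carries a methoxymethyl group. Both paths leave from this ring, and `COC[C@H:4]1[CH:8]=[CH:2][CH2:5][C:6](=O)[O:1]1` differs from it only in the sense drawn at C4. The two drawings are mirror images, and either enantiomer can take either path.

The bonds that change are the same on both paths. For the Z-alkene case the reaction is `COC[C@@H:4]1[CH:8]=[CH:2][CH2:5][C:6](=O)[O:1]1>>COC/[CH:4]=[CH:8]\[CH:2]=[CH2:5].O=[C:6]=[O:1]`. Two bonds break, C5-C6 and C4-O1. O1-C6 rises to a double bond, and C5-C2 and C8-C4 each rise to a double bond, while C2-C8 drops to a single bond. What differs is the name of the new alkene: the Z-alkene path ends in the diene `[CH2:5]=[CH:2]/[CH:8]=[CH:4]\COC`, the E-alkene path in the diene `[CH2:5]=[CH:2]/[CH:8]=[CH:4]/COC`, each beside `O=C=O`. The difference lies at C8-C4. In the Z-alkene the methoxymethyl group on C4 and the vinyl group on C8 stand on the same side of that bond, and in the E-alkene on opposite sides.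

Does the drawing settle anything further? It names the bonds and stops there. Several things stay open. Where along each path does the saddle point lie, and what has happened there to the two breaking bonds? How high is each barrier? And what tells the two transition states apart?

Talk of a bond's progress needs a measure: by bond order is meant the Wiberg bond order in the IAO basis, by charge the IAO charge, at B3LYP-D3(BJ)/def2-SVP. Now the position of the saddle point, asked of both paths at once. In the calculation, the transition state is central in both paths.

Next, the two breaking bonds on the Z-alkene path: which of them has moved on? C4-O1 is further along than C5-C6 at the Z-alkene transition state. The same question goes to the E-alkene path, with the same two bonds. At the E-alkene transition state, C5-C6 is less advanced than C4-O1.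

Heights come next, and a height means nothing until its terms are fixed: unless something else is named, an energy here is an electronic energy at ωB97M-V/def2-TZVP on geometries from B3LYP-D3(BJ)/def2-SVP in the gas phase, and a barrier is counted from the reactant at its lowest located minimum. How do the two barriers stand beside each other? Set side by side, from the Z-alkene path to the E-alkene path the barrier in electronic energy above the reactant at its lowest located minimum at ωB97M-V/def2-TZVP//B3LYP-D3(BJ)/def2-SVP in the gas phase goes down by 10.2 kcal/mol, from 52.3 kcal/mol to 42.1 kcal/mol. What verdict do these barriers carry? The E-alkene path is favoured over the Z-alkene path, of the paths computed.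

What, then, sets the two transition states apart? Begin with the breaking bonds and the carbon atoms that carry them. The two paths are about the same in the share of its change in bond order that C5-C6 has made, the share of its change in bond order that C4-O1 has made, the charge on C5, the charge on C4 and the charge on C6, all at the transition state. The next atom to ask about is O1, the oxygen that parts from C4 and ends in `O=[C:6]=[O:1]`. The charge on O1 at the Z-alkene transition state, -0.44 e, is more positive than that at the E-alkene transition state, -0.47 e.

Do the two sides of the reaction differ as well, once the molecules stand apart and relaxed? The reaction energy in electronic energy between the separate, relaxed molecules of the two sides at ωB97M-V/def2-TZVP//B3LYP-D3(BJ)/def2-SVP in the gas phase on the E-alkene path, 3.9 kcal/mol, is lower than that on the Z-alkene path, 5.6 kcal/mol.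

A sceptic asks one thing more: what do the two barriers look like with the method that supplied the geometries? The barrier in electronic energy above the reactant at its lowest located minimum at B3LYP-D3(BJ)/def2-SVP in the gas phase on the Z-alkene path, 45.7 kcal/mol, is higher than that on the E-alkene path, 36.1 kcal/mol.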